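I start from the drawing: `C/[N:8]=[C:4](\C1CC1)[N-:5][N+:2]#[C:9]c1cccnc1>>C[n:8]1[c:4](C2CC2)[n:5][n:2][c:9]1-c1cccnc1`. N8 carries a methyl group and a double bond to C4. C4 carries a cyclopropyl group and links N8 to N5. N5 has the formal negative charge. N2 has the formal positive charge and a triple bond to C9. C9 carries a pyridine ring. Each end of the open chain bears a substituent: methyl on the nitrogen end, the pyridine ring on the carbon end.

As drawn, from left to right, this step is a ring closure of an N-imidoyl nitrile imine to a 4H-1,2,4-triazole.

Now I count what has to change. C9-N8 forms, and it is the one new bond as drawn. Nothing breaks. The product has a five-membered ring. I write that ring with localised double bonds. C4-N8 drops to a single bond. N5-C4 rises to a double bond. C9-N2 drops to a double bond.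

The questions are open, and I take them in turn. How far has C9-N8 come at the saddle point? Where do the neighbouring bonds stand there? Do the charges on N8 and C9 shift on the way? How high is the climb, and where does the step end?

I go to the saddle point. The optimised structure has C9-N8 measuring 2.51 Å at the transition state, against C9-N8 measuring 1.38 Å at the product end of the path. Bond orders are Wiberg bond orders in the IAO basis and charges are IAO charges, at B3LYP-D3(BJ)/def2-SVP. C9-N8 has covered 11% of the way to its product bond order at the transition state, with a bond order of 0.17 for C9-N8. The neighbours in the chain show a bond order of 1.10 for N5-C4, a bond order of 2.18 for C9-N2 and a bond order of 1.72 for C4-N8. This is an early transition state.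

Next, the two ends of the new bond. On the nitrogen end I read N8 with a charge of -0.36 e at the reactant end of the path and N8 with a charge of -0.34 e at the transition state. On the carbon end I read C9 with a charge of 0.07 e at the reactant end of the path and C9 with a charge of 0.13 e at the transition state.

That leaves the energies. Unless the sentence names something else, read every energy as electronic energy at B3LYP-D3(BJ)/def2-TZVP on geometries from B3LYP-D3(BJ)/def2-SVP in the gas phase and every barrier as measured from the reactant at its lowest located minimum. The calculation gives this step a 4.5 kcal/mol barrier above the reactant at its lowest located minimum, in electronic energy at B3LYP-D3(BJ)/def2-TZVP//B3LYP-D3(BJ)/def2-SVP in the gas phase. I close the step with the product, and there the calculation has a reaction energy that comes to -54.0 kcal/mol between the reactant and the product, each at its lowest located minimum, in electronic energy at B3LYP-D3(BJ)/def2-TZVP//B3LYP-D3(BJ)/def2-SVP in the gas phase. For steps of this kind the more reliable ωB97M-V/def2-TZVP puts the reaction energy about 9 kcal/mol lower than B3LYP-D3(BJ)/def2-TZVP does, which would make it about -63 kcal/mol for this step.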